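`C/[N+:1]([CH2-:2])=[CH:3]/C.CCO[C:6]#[CH:4]`

A methyl group sits on N1 of the azomethine ylide `C/[N+:1]([CH2-:2])=[CH:3]/C`, and a second methyl group sits on C3, which carries one hydrogen and is joined to N1 by the drawn double bond. N1 bears the formal positive charge. C2, the other carbon on N1, is a methylene end with the formal negative charge. The partner is ethoxyacetylene, `CCO[C:6]#[CH:4]`, a terminal alkyne: C6 carries the ethoxy group through its oxygen, C4 carries one hydrogen, and a triple bond joins the two carbons. In the reaction, the ends of the ylide add across the alkyne: C3 bonds to C6, the carbon with the ethoxy group, and the methylene end C2 bonds to C4, the carbon with the hydrogen. Two new carbon-carbon bonds, C3-C6 and C2-C4, form. C3-N1 drops to a single bond, and C6-C4 goes from a triple to a double bond. In the product `CCO[C:6]1=[CH:4][CH2:2][N:1](C)[C@@H:3]1C`, a new ring of five atoms holds N1 as an uncharged amine nitrogen, C3 as a stereocentre, C2 as a ring methylene, and C6 and C4 as the two ends of the ring double bond. The numbers of 33 reactions of our own computing, each, as drawn, a 1,3-dipolar cycloaddition of an azomethine ylide to an alkyne, stand together on a card (a summary in numbers, counted over reactions of one class) of this reaction's class; without exception they pair an azomethine ylide with a terminal alkyne; of each the card counts the path that bonds the substituted carbon of the alkyne to the substituted carbon end of the dipole and takes the dipole in the form with the group on its substituted carbon end trans to its N-methyl group; they have 8 to 11 non-hydrogen atoms in all. Measured from the separated molecules, every barrier here is an electronic energy at ωB97M-V/def2-TZVP//B3LYP-D3(BJ)/def2-SVP in the gas phase. With 1.0 kcal/mol as their median, eight of ten of the card's barriers fall between -1.0 kcal/mol and 3.8 kcal/mol; where a barrier bears a minus sign the saddle point lies below the separated molecules. As an estimate for a member left out, the median of the others has a mean absolute error of 1.9 kcal/mol; for 58% of the members it lies within two kcal/mol. For this reaction, left out of the count, the card says 0.9 kcal/mol. This reaction's calculated barrier is 1.3 kcal/mol. The range of eight in ten of the card's barriers has this one inside it. The estimate is 0.4 kcal/mol too low; this miss is smaller than the card's mean error, 1.9 kcal/mol. The card tells the two forming bonds by their length: in each of its reactions the shorter one and the longer one; at the saddle point, eight of ten of the card's reactions show the shorter forming bond (C3-C6 here) at 2.29 Å to 2.53 Å; estimate 2.44 Å, calculation 2.38 Å; eight of ten of the card's reactions show the longer forming bond (C2-C4 here) at 2.52 Å to 2.72 Å; estimate 2.60 Å, calculation 2.73 Å.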